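On seeing the structures, the forecaster thought of a shift of a vinyl-type group from one carbon to its neighbour, helped by a nitrogen lone pair that would swing in to close a small ring. The reactant is `[H]/N=[C:9]([C:4](=C)O)\[C:7](C)=[N:8]\C` and the product is `[H]/N=[C:9]1\[N:8](C)[C@@:7]1(C)[C:4](=C)O`. Read off the drawings, C9 bears an imine nitrogen with a hydrogen and is bonded to C4 and to C7 in the reactant. C4 carries a hydroxyl group and a terminal methylene group. C7 carries a methyl group and is double-bonded to N8, which has a methyl group of its own. In the product C9, N8 and C7 make a ring of three atoms, and C4 stands on C7. Three bonds change as drawn: C9-C4 breaks, C4-C7 forms, and C9-N8 forms. The reacting atoms C4, C7, N8 and C9 form a ring of four atoms at the saddle point.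

The forecaster reasoned that both imines would give up their delocalisation and that a bridging carbon would have to sit between its old and its new partner. It reasoned that a small ring should make the product the less stable side, so the step should cost energy. The forecaster concluded that the transition state should therefore look like the product, with the ring largely made and the migrating carbon nearer its destination than its origin. The forecaster judged that the methyl group and the enol would give the migration terminus only slight support, and the barrier was expected to be costly on those grounds. For the geometry, the forecaster pictured the new carbon-carbon bond as still stretched, while the carbon-nitrogen contact was expected to be well advanced.

The geometry comes next. The saddle point of the calculation shows 1.84 Å for C4-C7 and 2.34 Å for C9-N8 and 2.16 Å for C9-C4 at the transition state. A word on the quantities that describe the bonding: the charges are IAO charges and the bond orders are of Wiberg's kind, in the IAO basis, at B3LYP-D3(BJ)/def2-SVP on the data set's geometries. The migrating carbon has a C4-C7 bond order of 0.48 at the transition state and a C9-C4 bond order of 0.30. For the ring closure the calculation gives a C9-N8 bond order of 0.22, and the imine bond beside it has a C7-N8 bond order of 1.41. On how far each bond has changed: C9-C4 has made 71% of its change in bond order, C4-C7 has made 48% of its change in bond order, and C9-N8 has made 18% of its change in bond order. Over all of them, the three forming and breaking bonds have made 46% of their change in bond order on average, and the calculation gives a synchronicity of 0.70 at the transition state.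

The question of height remains, and for it a convention is needed: energies are given in electronic energy at B3LYP-D3/TZVP in the gas phase, unless something else is named, and a barrier is counted from the reactant as the data set optimised it on its own. Bond orders and charges are ours, at B3LYP-D3(BJ)/def2-SVP on the geometries of the RGD1 data set; the energies are that set's own, at B3LYP-D3/TZVP; the set assigned the saddle point to this reaction with a trained classifier, and it reports no path followed from it at a DFT level. The calculation gives a barrier in electronic energy at B3LYP-D3/TZVP in the gas phase (above the reactant as the data set optimised it on its own) that comes to 91.0 kcal/mol. Between the two sides it gives a 19.6 kcal/mol reaction energy in electronic energy at B3LYP-D3/TZVP in the gas phase (between the molecules of the two sides, each as the data set optimised it on its own). The way back has a reverse barrier of 71.4 kcal/mol in electronic energy at B3LYP-D3/TZVP in the gas phase (above the product as the data set optimised it on its own).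

The verdicts are taken item by item. On the height: the blind forecast of 45.0 kcal/mol for the barrier in electronic energy at B3LYP-D3/TZVP in the gas phase (above the reactant as the data set optimised it on its own) lies 46.0 kcal/mol under the calculated value. On the new carbon-carbon bond: the blind forecast of 2.05 Å for C4-C7 at the transition state is 0.21 Å longer than the calculated value. On the ring-closing bond: the forecast of 1.75 Å for C9-N8 is 0.59 Å shorter than the calculated value. On the position of the saddle point: the blind forecast that the transition state would be late does not hold: the transition state is central.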